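In `C=C(C)[C:7](O)=[O:12].[H][H]>>C=C(C)[CH:7](O)[OH:12]`, the first reaction, two bonds form and one breaks. The new bonds are C7-Ha and O12-Hb, and the bond that breaks is Hb-Ha. In `C[C:9](O)=[O:5].O[CH:11]=[CH2:10]>>C[C:9]1(O)[O:5][CH2:10][CH:11]1O`, the second reaction, two bonds form and the drawing shows none that breaks. The new bonds are C9-C11 and O5-C10.

The partner that brings Hb and Ha is molecular hydrogen, two atoms and the bond between them. The other partner is a carboxylic acid. Its carboxyl carbon C7 bears a hydroxyl group and the carbonyl oxygen O12, and the neighbouring carbon carries a methyl group and a methylene end joined to it by a double bond. Hb ends on O12 and Ha ends on C7, one hydrogen at each end of the carbonyl group. In the same step C7-O12 drops to a single bond. The product has a hydroxyl group built on O12 beside the hydroxyl group that C7 had from the start, and Ha is now the hydrogen on C7. What is there at the end that was not there at the start is a carbon with two hydroxyl groups on it, and the carbonyl group is gone. The alkene part, with its methyl group and methylene end, stands unchanged on both sides of the arrow.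

The partners of the second reaction are a small carboxylic acid and an enol. In the acid, a methyl group sits on the carboxyl carbon C9, which also bears a hydroxyl group and the carbonyl oxygen O5. The enol is a two-carbon alkene: C11 bears a hydroxyl group and one hydrogen, and C10 is a methylene end. C9 bonds to C11 and O5 bonds to C10, and then C11-C10 and C9-O5 each drop to a single bond. The atoms C9, O5, C10 and C11 close a ring in the product. Counted around the drawing, that ring has four members, three carbons and one oxygen. C9 now carries the methyl group and its hydroxyl group, C11 keeps its hydroxyl group and its hydrogen, and C10 is a methylene group between O5 and C11. Every hydroxyl group of the starting molecules is still there in the product, and no hydrogen changes its partner.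

The two drawings share a starting point: each reaction takes the carbonyl group of a carboxylic acid and turns its carbon-oxygen double bond into a single bond. In each, the carboxyl carbon ends with four single bonds. In each, the reacting atoms form a ring of four atoms at the transition state: the carbonyl carbon, the carbonyl oxygen and two atoms of the partner. In the first reaction those two atoms are hydrogens; in the second reaction they are the alkene carbons. The drawings part in several places. The alkene of the first reaction belongs to the acid and stays out of the change, while the alkene of the second reaction belongs to the partner and is consumed. The first product is an open chain that still has its double bond; the second product is a ring with no double bond left. In the second reaction every bond drawn in the reactants is still there in the product, two of them as single bonds where double bonds stood.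

Side by side, one or more of the bonds that form or break in the first reaction end at a hydrogen atom, in the second reaction none does; both start from two molecules and end as one; the two are paired because their electronic barriers lie within 5.0 kcal/mol, their heavy atoms within three, they share no molecule and are not of one class.

Each barrier is counted from the separated molecules; all stand at ωB97M-V/def2-TZVP on geometries from B3LYP-D3(BJ)/def2-SVP in the gas phase. Zero-point and thermal terms come from a frequency calculation at B3LYP-D3(BJ)/def2-SVP, at 298.15 K.

The barrier of the first reaction, kind by kind, in kcal/mol: 76.5 (electronic energy), 77.8 (with zero-point energy), 76.0 (enthalpy), 85.0 (free energy, harmonic, 1 atm), 82.9 (free energy, low modes after Grimme, 1 M). The second reaction's barrier in kcal/mol: electronic energy 73.1; with zero-point energy 73.3; enthalpy 72.6; free energy (harmonic, 1 atm) 85.6; free energy (low modes after Grimme, 1 M) 83.7.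

At 298.15 K a move of the standard state from 1 atm to 1 M takes 1.9 kcal/mol (RT ln 24.46) off both free-energy barriers: two molecules become one saddle point in each reaction. What is left of the last step once the standard state is set aside, about -0.2 in the first reaction and about -0.1 kcal/mol in the second, is the low modes' treatment after Grimme.

The first reaction's barrier is the higher by 3.4 kcal/mol in electronic energy; in free energy (low modes after Grimme, 1 M) no more than 1.0 kcal/mol lies between the two. Step by step, the first reaction's barrier less the second's changes by +1.1 with zero-point energy, by -1.1 on the way to enthalpy, by -4.0 on the way to free energy and by -0.2 kcal/mol in the last step: together -4.2 kcal/mol, from +3.4 kcal/mol in electronic energy to -0.8 kcal/mol in free energy (low modes after Grimme, 1 M); a plus raises the first reaction's barrier against the second's. The largest of the four parts is that of the step to free energy; in 42 of every 100 pairs of this kind (a hydrogen at the changing bonds in one reaction alone; both from two molecules to one) chosen as this one is, computed alike, in which one step leads at all, the same step leads; the step to free energy and zero-point energy pull against each other. Going from enthalpy to free energy (harmonic, 1 atm) moves the second reaction's barrier by +13.0 and the first reaction's by +9.0 kcal/mol: the second reaction's step is the higher by 4.0 kcal/mol. The first reaction's step from enthalpy to free energy (harmonic, 1 atm), +9.0 kcal/mol, by its parts: +8.3 from translation, +0.9 from rotation, -0.2 kcal/mol from vibrations. The second reaction: translation +10.6, rotation +5.4, vibrations -3.0 kcal/mol: together the step of +13.0 kcal/mol from enthalpy to free energy (harmonic, 1 atm). From the motion of whole molecules (translation and rotation) come 6.8 kcal/mol between the two steps, and 2.8 kcal/mol of that is taken back by the vibrations; the larger of the two differences comes from the motion of whole molecules in 82 of 100 pairs of this kind in which this step leads. In this pair the two zero-point steps stand the other way round; in 67 of 100 pairs of this kind the zero-point step is the lower where a hydrogen is among the atoms whose bonds form or break; this share is counted over all pairs of the kind, and asks only which zero-point step is the lower.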